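`C/C(c1ccncc1)=[C:2]1/[CH2:6][C:3](=O)[O:9]1`

The bonds in question are C6-C2, C3-O9, C6-C3 and O9-C2, the four sides of one ring, in the reaction `C/C(c1ccncc1)=[C:2]1/[CH2:6][C:3](=O)[O:9]1>>CC(c1ccncc1)=[C:2]=[O:9].O=[C:3]=[CH2:6]`. The step drawn here, read from left to right, is a [2+2] cycloreversion of a 4-alkylidene beta-lactone to two ketenes.

The reactant holds a four-membered ring of C2, C6, C3 and O9. C3 is the carbonyl carbon of the lactone: it bears an oxygen outside the ring by a double bond, and it is joined to O9 and to C6 by single bonds. C6 is a methylene group, with two hydrogens and ring bonds to C3 and C2. O9 carries nothing beyond its two ring bonds, to C3 and C2. C2 is the alkylidene carbon: beyond its ring bonds to O9 and C6, it holds a double bond to an unlabelled carbon outside the ring. That carbon bears a methyl group and a pyridine ring, attached at the ring position opposite the pyridine nitrogen.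

The four ring bonds divide into two opposite pairs. C6-C2 breaks and C3-O9 breaks, and these two bonds share no atom. C6-C3 rises to a double bond, which gives the unsubstituted ketene `[CH2:6]=[C:3]=O`, with C3 standing between C6 and the former carbonyl oxygen and C6 as a methylene end. O9-C2 rises to a double bond, which gives the substituted ketene `CC(=[C:2]=[O:9])c1ccncc1`, with C2 standing between O9 and the carbon that bears the methyl group and the pyridine ring.

B3LYP-D3(BJ)/def2-SVP, gas phase, for energies, geometries and harmonic frequencies alike; in this class one molecule passes through the saddle point, and both barriers count from the reactant at its lowest located minimum. Vibrations keep half a quantum each even at absolute zero: the zero-point energy; its change on the way to the saddle point goes into the barrier. A correction of -3.1 kcal/mol leads from 46.2 kcal/mol in electronic energy to 43.1 kcal/mol with zero-point energy. In the 55 reactions counted for this class the median correction is -2.8 kcal/mol, four in five from -3.1 kcal/mol to -2.6 kcal/mol. Taking 2.8 kcal/mol off the electronic barrier of each of these reactions gave the one with zero-point energy to within 0.3 kcal/mol in at least four cases in five: the margin to keep. Here: 43.4 kcal/mol with the median correction, 43.1 kcal/mol by the calculation: 0.3 kcal/mol apart, inside the margin.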